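`CC[C@@:4]1(c2cc(F)cc(F)c2)[CH2:1][C:9](=O)[O:3]1>>CC[C:4](c1cc(F)cc(F)c1)=[CH2:1].O=[C:9]=[O:3]`

`CC[C@@:4]1(c2ccccc2Cl)[CH2:1][C:9](=O)[O:3]1>>CC[C:4](c1ccccc1Cl)=[CH2:1].O=[C:9]=[O:3]`

The two reactions drawn here belong to one class: read from left to right, each is a loss of carbon dioxide from a beta-lactone ([2+2] cycloreversion to an alkene).

The single change between the two structures is the aryl group on C4: a 3,5-difluorophenyl group in the 3,5-difluorophenyl member, a 2-chlorophenyl group in the 2-chlorophenyl member. Everything else in the two drawings is the same. Each reactant contains a four-membered lactone ring made of three carbon atoms and one oxygen atom. Around this ring the atoms run C4, C1, C9, O3. C4 is a quaternary carbon that bears O3, C1, an ethyl group and the aryl group; C1 is a methylene carbon; C9 is the carbonyl carbon, bound to C1 and O3. In both reactions two ring bonds break, C1-C9 and C4-O3. Of the two remaining ring bonds, C1-C4 rises to a double bond and O3-C9 rises to a double bond. The changed group therefore sits directly on C4, an atom that loses a bond. In the 3,5-difluorophenyl member, both fluorine atoms stand meta to the ring carbon bound to C4; in the 2-chlorophenyl member, the chlorine atom stands ortho to it. The products are carbon dioxide, built from C9, O3 and the carbonyl oxygen, and an alkene with a methylene end at C1 and the ethyl and aryl groups on C4.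

Both members' barriers are counted from the reactant at its lowest located minimum; the barriers are given at B3LYP-D3(BJ)/def2-SVP, in the gas phase, all of them; the geometries come from B3LYP-D3(BJ)/def2-SVP for both kinds of energy, the harmonic frequencies from the same level; at 1.0 kcal/mol or less a gap counts as too close to call; 298.15 K and 1 atm, ideal gas, are the conditions of the free energies.

In electronic energy, the 3,5-difluorophenyl member has a barrier of 34.0 kcal/mol and the 2-chlorophenyl member one of 35.8 kcal/mol; the gap is 1.8 kcal/mol, and the lower barrier is the 3,5-difluorophenyl member's.

For the 3,5-difluorophenyl member the barrier in free energy is 30.6 kcal/mol, for the 2-chlorophenyl member it is 32.6 kcal/mol: the two lie 2.0 kcal/mol apart, and the 3,5-difluorophenyl member has the lower barrier.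

The barriers move by -3.4 kcal/mol for the 3,5-difluorophenyl member and by -3.2 kcal/mol for the 2-chlorophenyl member between electronic energy and free energy; taken as the 2-chlorophenyl member's barrier less the 3,5-difluorophenyl member's, the gap is +1.8 kcal/mol in electronic energy and +2.0 kcal/mol in free energy, a move of 0.2 kcal/mol.

Among 196 counted pairs that 106 reactions of the class form, 3.1 kcal/mol is the median size of a barrier's move and 0.3 kcal/mol that of a gap's; eight of ten gaps move by 0.7 kcal/mol or less; among the 151 pairs with a called gap in electronic energy the order is the same in free energy for 142, the other way round for none and too close to call for 9; this pair is among those counted.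

As for a further pair of this class, the gap in free energy is usually found within 0.7 kcal/mol of the gap in electronic energy; against a gap's 0.3 kcal/mol, a barrier's own median move is 3.1 kcal/mol: twice as much or more; none of these numbers says how accurate the harmonic treatment is.

Here the gap moves by 0.2 kcal/mol, which is within the allowance of 0.7 kcal/mol; the pair's order holds: the 3,5-difluorophenyl member has the lower barrier in electronic energy and in free energy.

How often such an estimate holds was counted on some computed cases of the class; for further cases it may hold less often.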